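`c1ccc([C:7]([CH:2]=[C:6]=[O:5])=[O:10])cc1.C[CH:8]=[O:9]>>C[C@H:8]1[O:10][C:7](c2ccccc2)=[CH:2][C:6](=[O:5])[O:9]1`

`c1ccc([C:7]([CH:2]=[C:6]=[O:5])=[O:10])cc1.COC(=O)[CH:8]=[O:9]>>COC(=O)[C@H:8]1[O:10][C:7](c2ccccc2)=[CH:2][C:6](=[O:5])[O:9]1`

The two reactions shown share their class: either one, taken from left to right as drawn, is a [4+2] cycloaddition of an alpha-oxoketene with a carbonyl compound to a 1,3-dioxin-4-one.

One change separates the two reactions: the methyl member has a methyl group where the methoxycarbonyl member has a methoxycarbonyl group. Left-hand side, in each member: two separate molecules. One of them is common to both members. In it, C6 bears O5 and is double-bonded to C2, and C2 is joined to C7, which bears a phenyl ring and the carbonyl oxygen O10. The other molecule is an aldehyde, with C8 double-bonded to O9 and carrying one hydrogen and the varied group.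

Right-hand side: one molecule, built on a six-membered ring that runs C8, O10, C7, C2, C6, O9 and back to C8. Two bonds are new, for both members: O10-C8 forms and C6-O9 forms, and these close the ring. Three double bonds of the left-hand side are gone: O10-C7, C8-O9 and C2-C6 each drops to a single bond. C7-C2 rises to a double bond.

The varied group sits directly on an atom whose bonds change. On the left it is attached to the carbonyl carbon C8, and on the right to the same atom, now the ring carbon between O9 and O10.

Either member's reaction energy is a difference between the separate, relaxed molecules of the two sides: right-hand side less left-hand side; the reaction energies compared come from the single level B3LYP-D3(BJ)/def2-SVP, for the gas phase; two reaction energies within 1.0 kcal/mol of each other are too close to call; otherwise the more negative one is named as the lower; neither kind of energy has structures of its own: structures and harmonic frequencies are those of B3LYP-D3(BJ)/def2-SVP; each free energy is that of ideal gases at 1 atm and 298.15 K; two molecules end as one in both reactions: translation and rotation are given up for vibration, a loss of entropy that the free energy counts and the electronic energy does not.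

For the reaction energy in electronic energy the calculation returns -32.6 kcal/mol for the methyl member and -35.3 kcal/mol for the methoxycarbonyl member; the two differ by 2.7 kcal/mol, with the methoxycarbonyl member the lower.

The methyl member has a reaction energy of -12.5 kcal/mol in free energy, the methoxycarbonyl member one of -15.7 kcal/mol, so that the methoxycarbonyl member lies 3.2 kcal/mol lower.

The methoxycarbonyl member's reaction energy less the methyl member's equals the energy of an exchange on paper, in which the methoxycarbonyl member's reaction runs forwards and the methyl member's backwards.

The methyl member's reaction energy shifts by +20.1 kcal/mol between electronic energy and free energy; the methoxycarbonyl member's shifts by +19.6 kcal/mol; with its sign, the difference is -2.7 kcal/mol before and -3.2 kcal/mol after the change, 0.5 kcal/mol apart.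

Within the class (824 counted pairs from 468 reactions), the median sizes are 19.7 kcal/mol for the shift of a reaction energy and 0.4 kcal/mol for the change of a difference; in eight pairs out of ten the change stays at 0.8 kcal/mol or less; ranking is possible in electronic energy for 551 pairs: in free energy the ranking comes out the same in 498, opposite in 3, too close to call in 50; this pair is part of that count.

For a pair of the class that was not counted, estimate the difference in free energy by the one in electronic energy; eight times out of ten the two lie within 0.8 kcal/mol; in 498 of the 551 ranked pairs the lower member stays the same; one reaction energy alone shifts by 19.7 kcal/mol in the median, at least double the 0.4 kcal/mol of a difference; agreement between the two settings is counted; the accuracy of the harmonic treatment is a separate matter.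

The rule, applied to this pair, misses by 0.5 kcal/mol, within the 0.8 kcal/mol allowed; the methoxycarbonyl member stays the lower member, in electronic energy and in free energy.

How often such an estimate holds was counted on some computed cases of the class; for further cases it may hold less often.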